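`CCC(=O)[N-:7][N+:8](C)=[CH2:1].C[C:4]#[CH:6]>>CCC(=O)[N:7]1[N:8](C)[CH2:1][C:4](C)=[CH:6]1`

`CCC(=O)[N-:7][N+:8](C)=[CH2:1].OC[C:4]#[CH:6]>>CCC(=O)[N:7]1[N:8](C)[CH2:1][C:4](CO)=[CH:6]1`

One class holds both reactions shown: taken from left to right as drawn, either one is a 1,3-dipolar cycloaddition of an azomethine imine to an alkyne.

Swap the group on C4 and you have gone from one reaction to the other: the methyl member carries a methyl group there, the hydroxymethyl member a hydroxymethyl group. Each left-hand side holds two molecules. One is the azomethine imine, the same in both members: N7 bears the negative charge and the propanoyl group, and N8 bears the positive charge, a methyl group and a double bond to the methylene carbon C1. The other is the alkyne, with C4 triple-bonded to C6 and a hydrogen on C6. Each right-hand side holds one molecule, a five-membered ring made of N7, N8, C1, C4 and C6, and the charges on N7 and N8 are gone. Two bonds form, C1-C4 and N7-C6, and they close that ring. No link between two atoms is gone, but C1-N8 drops to a single bond and C4-C6 drops to a double bond. The changed group sits directly on C4 on both sides, an atom whose bonds change: on the alkyne carbon at the left, and on a ring carbon of the C4-C6 double bond at the right.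

One definition serves both members: right-hand side less left-hand side, taken between the separate, relaxed molecules of the two sides; the same structures, optimised at B3LYP-D3(BJ)/def2-SVP, are used for both kinds of energy, and the harmonic frequencies come from that level; a difference of 1.0 kcal/mol or less is too close to call; above that, the lower reaction energy is the more negative or less positive one; what is compared throughout is the reaction energy at B3LYP-D3(BJ)/def2-SVP in the gas phase; zero-point correction means adding, for each molecule, the energy that its harmonic vibrations keep at absolute zero.

The methyl member has a reaction energy of -61.2 kcal/mol in electronic energy, the hydroxymethyl member one of -67.2 kcal/mol: a difference of 6.0 kcal/mol, and the hydroxymethyl member lies lower.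

The reaction energies in the zero-point-corrected energy are -56.7 kcal/mol (the methyl member) and -62.6 kcal/mol (the hydroxymethyl member); the two differ by 5.9 kcal/mol, with the hydroxymethyl member the lower.

Run the hydroxymethyl member's reaction forwards and the methyl member's backwards, on paper: the energy of that exchange is the hydroxymethyl member's reaction energy less the methyl member's.

The shifts from electronic energy to the zero-point-corrected energy are +4.5 kcal/mol (the methyl member) and +4.6 kcal/mol (the hydroxymethyl member); the difference was -6.0 kcal/mol and becomes -5.9 kcal/mol: a change of 0.1 kcal/mol.

Within the class (263 counted pairs from 257 reactions), by size, reaction energies shift by 4.4 kcal/mol in the median and differences change by 0.1 kcal/mol; eight in ten differences change by no more than 0.3 kcal/mol; a lower member is named in electronic energy in 197 pairs; in the zero-point-corrected energy that member stays lower in 194, gives way in none, and the call is too close in 3; this pair is one of the pairs counted for the class.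

Given a further pair from this class, take the difference in the zero-point-corrected energy to be its value in electronic energy: within 0.3 kcal/mol of that value eight times out of ten; the ranking is kept in 194 of 197 ranked pairs; for a single reaction energy the median shift is 4.4 kcal/mol: at least twice a difference's 0.1 kcal/mol; the counts compare one setting with the other and give no verdict on the harmonic treatment.

In this pair the difference changes by 0.1 kcal/mol, within the rule's 0.3 kcal/mol; the hydroxymethyl member stays the lower member, in electronic energy and in the zero-point-corrected energy.

How often such an estimate holds was counted on some computed cases of the class; for further cases it may hold less often.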